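What happens, bond by bond, in the step `C/[N+:3]([CH2-:6])=[CH:2]\C.CO[CH:7]=[CH2:1]>>CO[C@@H:7]1[CH2:6][N:3](C)[C@H:2](C)[CH2:1]1`, and how high is its barrier?

The forecaster reasoned from the structures alone that the dipole should be very reactive, and that its orbitals should match those of the double bond only moderately. Keep that thought in mind while we read the drawing together.

As drawn, from left to right, this step is a 1,3-dipolar cycloaddition of an azomethine ylide to an alkene.

Partner A is `[CH2-:6]/[N+:3](C)=[CH:2]/C`, which bears C2, N3 and C6, and partner B is `[CH2:1]=[CH:7]OC`, which bears C1 and C7. In partner A, N3 carries a methyl group and the formal positive charge, C2 carries the other methyl group, and C6 is a methylene end with the formal negative charge. In partner B, C7 carries the methoxy group and C1 is a methylene end. Two bonds form, C2-C1 and C6-C7. C2-N3 drops to a single bond, and so does C1-C7. The product `CO[C@H:7]1[CH2:1][C@@H:2](C)[N:3](C)[CH2:6]1` is a five-membered ring with N3 in it.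

With the drawing in hand, we can follow the rest of the forecast. The forecaster reasoned that the barrier should exceed that of a bare ethylene partner, but that the reactivity of the dipole should keep it in check. It expected the two forming bonds to differ in length. It reasoned that C6 should be the more nucleophilic end of the dipole, and that C7 should tolerate developing positive character, so C6-C7 should be the shorter bond. It reasoned that the methyl group on C2 should hinder the approach to C1, and that C1 should be the less electrophilic end of the double bond, so C2-C1 should be the longer bond. The forecaster expected an early transition state with both bonds still long, since the barrier should be low and the step strongly exothermic.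

Now let us turn to the calculation. The level is ωB97M-V/def2-TZVP//B3LYP-D3(BJ)/def2-SVP in the gas phase, the energies are given in enthalpy and a barrier is counted from the separated molecules, unless something else is named.

Start with the frontier orbitals of the two partners. The gap from the HOMO of partner B to the LUMO of partner A at B3LYP-D3(BJ)/def2-SVP, 6.3 eV, is larger than the gap from the HOMO of partner A to the LUMO of partner B at B3LYP-D3(BJ)/def2-SVP, 4.6 eV. Bending the partners into their transition-state shapes has a price, and the electronic distortion energy of partner B at B3LYP-D3(BJ)/def2-SVP in the gas phase, 6.8 kcal/mol, is larger than that of partner A, 5.7 kcal/mol. Set against that price, the distorted pair has an electronic interaction energy of -15.3 kcal/mol between the two distorted partners at the transition state at B3LYP-D3(BJ)/def2-SVP in the gas phase. For the step as a whole, the calculation reports a reaction energy of -70.2 kcal/mol at ωB97M-V/def2-TZVP//B3LYP-D3(BJ)/def2-SVP in the gas phase, in enthalpy, between the separate, relaxed molecules of the two sides.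

Now for the height you asked about. One figure from the calculation is a barrier of 3.5 kcal/mol at ωB97M-V/def2-TZVP//B3LYP-D3(BJ)/def2-SVP in the gas phase, in enthalpy, above the complex of the two partners. Next to it stands a barrier of 1.0 kcal/mol at ωB97M-V/def2-TZVP//B3LYP-D3(BJ)/def2-SVP in the gas phase, in enthalpy, above the separated molecules. The blind forecast of 13.0 kcal/mol for the barrier in enthalpy above the separated molecules at ωB97M-V/def2-TZVP//B3LYP-D3(BJ)/def2-SVP in the gas phase was 12.0 kcal/mol too high.

Let us look at the geometry of the saddle point, which is endo, with the reacting atoms in a ring of five. The optimised structure has C2-C1 measuring 2.45 Å at the transition state. The forecast of 2.40 Å for C2-C1 was 0.05 Å too short, which counts as a hit. The other new bond appears as C6-C7 measuring 2.51 Å. The forecast of 2.18 Å for C6-C7 was 0.33 Å too short. Put side by side, C2-C1 at the transition state, 2.45 Å, is shorter than C6-C7, 2.51 Å. The forecaster's guess that C6-C7 would be the shorter bond does not hold. For scale, the path ends with C2-C1 measuring 1.55 Å at the product end of the path and C6-C7 measuring 1.55 Å.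

That leaves the question of how far the bonds have come, and for this charges are IAO charges and bond orders are Wiberg bond orders in the IAO basis, at B3LYP-D3(BJ)/def2-SVP. As for charge, partner A has given up 0.10 e of charge at the transition state, and partner B has taken up 0.10 e of charge at the transition state. The new bonds appear as C2-C1 with a bond order of 0.25 at the transition state and C6-C7 with a bond order of 0.25. The bonds of the two partners stand as C2-N3 with a bond order of 1.35, C1-C7 with a bond order of 1.62 and C6-N3 with a bond order of 1.27. On average the two forming bonds stand at 22% of their change in bond order. The calculation assigns a synchronicity of 1.00 at the transition state. The path has a single stage. The blind forecast that the transition state would be early holds: the transition state is early.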